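`COC(=O)[N:7]=[N+:3]=[N-:6].CO/[CH:2]=[CH:4]/C`

A methoxycarbonyl group sits on N7 of the azide and a methoxy group on C2 of the alkene, with a methyl group on C4: `COC(=O)[N:7]=[N+:3]=[N-:6].CO/[CH:2]=[CH:4]/C>>COC(=O)[N:7]1[N:3]=[N:6][C@@H:2](OC)[C@@H:4]1C`. N3 stands between N7 and N6, and N6 carries no group. Two bonds form, N7-C4 and N6-C2, and a ring of five atoms closes. C4-C2 drops to a single bond, and so does N7-N3.

As drawn, from left to right, this step is a 1,3-dipolar cycloaddition of an azide to an alkene.

From the structures one would expect the methoxycarbonyl group to pull electron density out of the azide and the methoxy group to push it into the alkene. The forecaster reasoned that this electronic match should suit the two partners well. It thought the asynchronous, dipolar character of the transition state should lower the barrier against a plain azide and alkene. The forecaster argued that trading two pi bonds for two sigma bonds should be strongly downhill. It also expected the loss of the ester conjugation with the azide to temper that.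

For every figure to come, unless something else is named, barriers are counted from the separated molecules and given in electronic energy, in the gas phase, at ωB97M-V/def2-TZVP//B3LYP-D3(BJ)/def2-SVP. The calculation arrives at a 23.9 kcal/mol barrier in electronic energy above the separated molecules at ωB97M-V/def2-TZVP//B3LYP-D3(BJ)/def2-SVP in the gas phase. For the height of this step, the blind forecast of 17.5 kcal/mol for the barrier in electronic energy above the separated molecules at ωB97M-V/def2-TZVP//B3LYP-D3(BJ)/def2-SVP in the gas phase lies 6.4 kcal/mol under the calculated value.

That figure is a bare electronic energy, and the other kinds of energy come next. Zero-point energy is the energy of vibration that a molecule keeps even at absolute zero. With that term included, the step has a 24.3 kcal/mol barrier in electronic energy with zero-point energy above the separated molecules at ωB97M-V/def2-TZVP//B3LYP-D3(BJ)/def2-SVP in the gas phase. Enthalpy brings a 24.0 kcal/mol barrier in enthalpy above the separated molecules at ωB97M-V/def2-TZVP//B3LYP-D3(BJ)/def2-SVP in the gas phase. Moving on to free energy, the saddle point stands at a 36.3 kcal/mol barrier in free energy (harmonic, 1 atm) above the separated molecules at ωB97M-V/def2-TZVP//B3LYP-D3(BJ)/def2-SVP in the gas phase. The low modes get their own treatment in a 37.3 kcal/mol barrier in free energy (low modes after Grimme, 1 atm) above the separated molecules at ωB97M-V/def2-TZVP//B3LYP-D3(BJ)/def2-SVP in the gas phase. The other standard state gives a 34.5 kcal/mol barrier in free energy (harmonic, 1 M) above the separated molecules at ωB97M-V/def2-TZVP//B3LYP-D3(BJ)/def2-SVP in the gas phase. Both treatments at once give a 35.4 kcal/mol barrier in free energy (low modes after Grimme, 1 M) above the separated molecules at ωB97M-V/def2-TZVP//B3LYP-D3(BJ)/def2-SVP in the gas phase.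

Now keep the geometries and swap the method. With the saddle point and the minima on both sides kept as optimised at B3LYP-D3(BJ)/def2-SVP, the barrier in electronic energy above the separated molecules in the gas phase comes to 16.0 kcal/mol at B3LYP-D3(BJ)/def2-SVP, 26.7 kcal/mol at M06-2X/def2-TZVP, 16.9 kcal/mol at PBE0-D3(BJ)/def2-SVP, 22.4 kcal/mol at ωB97X-D/6-311+G(d,p) and 23.9 kcal/mol at ωB97M-V/def2-TZVP. Taking each in turn, going from B3LYP-D3(BJ)/def2-SVP to PBE0-D3(BJ)/def2-SVP//B3LYP-D3(BJ)/def2-SVP, in electronic energy in the gas phase, moves the barrier, counted from the separated molecules, by 0.9 kcal/mol: the two values count as about the same. Next, going from B3LYP-D3(BJ)/def2-SVP to ωB97X-D/6-311+G(d,p)//B3LYP-D3(BJ)/def2-SVP, in electronic energy in the gas phase, raises the barrier, counted from the separated molecules, by 6.4 kcal/mol. Then, going from B3LYP-D3(BJ)/def2-SVP to M06-2X/def2-TZVP//B3LYP-D3(BJ)/def2-SVP, in electronic energy in the gas phase, raises the barrier, counted from the separated molecules, by 10.7 kcal/mol.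

Solvent comes last. Going from the gas phase to a conductor-like polarizable continuum model of acetonitrile at B3LYP-D3(BJ)/def2-SVP, in electronic energy, moves the barrier, counted from the separated molecules, by 0.7 kcal/mol: the two values count as about the same. For a second treatment of the same solvent, going from the gas phase to the SMD (solvation model based on density) continuum model of acetonitrile at B3LYP-D3(BJ)/def2-SVP, in electronic energy, moves the barrier, counted from the separated molecules, by 0.9 kcal/mol: the two values count as about the same. For a different solvent, going from the gas phase to a conductor-like polarizable continuum model of toluene at B3LYP-D3(BJ)/def2-SVP, in electronic energy, moves the barrier, counted from the separated molecules, by 0.4 kcal/mol: the two values count as about the same.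

That leaves where the step leads. The step has a -31.9 kcal/mol reaction energy in electronic energy between the separate, relaxed molecules of the two sides at ωB97M-V/def2-TZVP//B3LYP-D3(BJ)/def2-SVP in the gas phase. The blind forecast of -33.0 kcal/mol for the reaction energy in electronic energy between the separate, relaxed molecules of the two sides at ωB97M-V/def2-TZVP//B3LYP-D3(BJ)/def2-SVP in the gas phase lies 1.1 kcal/mol under the calculated value and counts as a hit. The path shows a -28.9 kcal/mol reaction energy in electronic energy between the minima at the two ends of the path at ωB97M-V/def2-TZVP//B3LYP-D3(BJ)/def2-SVP in the gas phase. The path also shows a -23.1 kcal/mol reaction energy in electronic energy between the minima at the two ends of the path at B3LYP-D3(BJ)/def2-SVP in the gas phase.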